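`[RhH:4]<-1(<-[P:5](c2ccccc2)(C)C)(<-[C-]#[O+])(<-[C-]#[O+])<-[CH:2](=[CH2:3]1)[C@@](O)(C)C/C=C/C(O)(C)C`

The side chain on C2, with its tertiary alcohol, its inner alkene and its far tertiary alcohol, passes through the step untouched, as does the ring of the phosphine: `[RhH:4]<-1(<-[P:5](c2ccccc2)(C)C)(<-[C-]#[O+])(<-[C-]#[O+])<-[CH:2](=[CH2:3]1)[C@@](O)(C)C/C=C/C(O)(C)C>>[Rh:4](<-[P:5](C)(C)c1ccccc1)(<-[C-]#[O+])([C@@H:2]([CH3:3])[C@@](C)(C/C=C/C(C)(C)O)O)<-[C-]#[O+]`. The step is a hydride shift from rhodium to the end carbon of a bound alkene. As drawn, C3-H4 forms, and Rh4-H4 and Rh4-C3 break. Both geometries and energies were computed with a neural network potential named OrbMol v2. In the starting complex Rh4 holds dimethylphenylphosphine and two carbon monoxide ligands. Rh4 also carries H4 and holds C2 and C3 side-on through the terminal alkene. Forms with the ligands rearranged were not computed. The alkene starts turned across the bond from Rh4 to H4 and must line up on the way.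

A forecast preceded the calculation, and the forecaster had a note on the starting form, the drawing and the kind of step, and no number. It took the start for a crowded rhodium hydride with a full electron count and the end for an alkyl with one coordination site fewer, and it judged that this trade of bonds for lost coordination offered only a modest gain. It then reasoned that C2 was becoming a secondary alkyl carbon attached directly to a fully substituted carbinol carbon, pressed against the phosphine and carbonyls, and that this strain cut the driving force, with a hydroxyl contact or help from the new methyl group recovering a little. It split the barrier in two: the alkene first had to turn into the plane of the bond from rhodium to hydrogen, losing some back-bonding stabilisation, whereas the migration itself looked intrinsically easy, as the spherical orbital of hydrogen bonds in many directions at once. The branched orientation, it added, pushed the bulky substituent toward the other ligands and cost a little extra. For the saddle point it pictured a tight four-centre arrangement reached fairly early, with H4 still held by rhodium and its bond to C3 far from finished.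

OrbMol v2 aims to copy ωB97M-V/def2-TZVPD; a small network taught at this level on similar steps corrected the electronic energies. Zero-point energy is missing from the electronic energies, and a hydrogen moves in this step. Values are gas-phase electronic energy, counted from the starting minimum. The step carries an activation barrier of 13.3 kcal/mol, against 14.3 kcal/mol for the reverse step. One initial conformer underlies the barrier. On the barrier the forecaster offered 13.0 kcal/mol, which is 0.3 kcal/mol too low. The end lies 1.0 kcal/mol below the start, and on end minus start the forecaster gave -4.0 kcal/mol, which is 3.0 kcal/mol too low.

Two distances follow the hydrogen on its way from the metal to the carbon. In the starting form Rh4-H4 is 1.55 Å, at the top of the barrier 1.62 Å, and for Rh4-H4 in the transition structure the guess was 1.64 Å, 0.02 Å too long. At the top of the barrier C3-H4 is 1.59 Å, in the final form 1.09 Å, and the guess of 1.70 Å for C3-H4 at the saddle came out 0.11 Å too long. The remaining values describe the ring of Rh4, C2, C3 and H4 and the phosphine beside it. Rh4-C3 is 2.24 Å at the top of the barrier, and Rh4-C2 measures 2.14 Å at the top of the barrier. C2-C3 is 1.43 Å at the top of the barrier, against 1.40 Å in the starting form and 1.53 Å in the final form. At the top of the barrier the angle C2-Rh4-H4 comes to 78°, and the angle Rh4-H4-C3 measures 88° at the top of the barrier. Rh4-P5 is 2.35 Å in the starting form and 2.30 Å at the top of the barrier.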